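Take the step as you see it drawn, and read off the groups at its reacting atoms: `CC(C)[C:6]1=[CH:1][C@H:4](C)[O:5][C:8](=O)[CH2:3]1>>CC(C)[C:6](/[CH:1]=[CH:4]/C)=[CH2:3].O=[C:8]=[O:5]`. As drawn, from left to right, this step is a retro-hetero-Diels-Alder loss of carbon dioxide from a 3,6-dihydro-2-pyranone to a diene.

What are you looking at on the left? The reactant is one six-membered ring with a single ring oxygen. Which groups sit where? You will find a methyl group and one hydrogen on C4, and C4 is the stereocentre, bonded to the ring oxygen O5. C8 is the carbonyl carbon, with O5 as its second oxygen. C3 is a methylene carbon between C8 and C6, and C6 bears the isopropyl group. C1 carries one hydrogen.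

And on the right? You have two molecules: the open-chain diene `[CH2:3]=[C:6](/[CH:1]=[CH:4]/C)C(C)C` and carbon dioxide `O=[C:8]=[O:5]`. Which bonds are gone? C3-C8 breaks, and C4-O5 breaks. Which are new? No pair of atoms unbonded in the reactant is bonded in the products. C3-C6 rises to a double bond, with C3 as a methylene end of the diene. C1-C4 rises to a double bond, with the methyl group on C4 drawn trans to C6. C6-C1 drops to a single bond. O5-C8 rises to a double bond, in carbon dioxide.

The geometries come from B3LYP-D3(BJ)/def2-SVP and stay the same at both levels; electronic energies in the gas phase are used throughout; by reaction energy is meant the difference between the separate, relaxed molecules of the two sides. At B3LYP-D3(BJ)/def2-SVP this step's reaction energy is 4.7 kcal/mol; at B3LYP-D3(BJ)/def2-TZVP it is -1.5 kcal/mol: the reaction energy shifts by -6.2 kcal/mol; the reaction energy's sign turns between the two levels. For this class (492 counted steps), the same change of level shifts the reaction energy by -6.4 kcal/mol in the median, by -7.1 kcal/mol to -5.9 kcal/mol in eight of ten; this step, one of those counted, lies inside that span. For a further step in this class, its reaction energy at B3LYP-D3(BJ)/def2-SVP less 6.4 kcal/mol stands for the one at B3LYP-D3(BJ)/def2-TZVP, give or take 0.7 kcal/mol, as far as that span reaches from the median; the margin is on the shift between the two levels alone, not on how accurate either level is. On this step: 4.7 kcal/mol less 6.4 kcal/mol gives -1.7 kcal/mol; at B3LYP-D3(BJ)/def2-TZVP the calculation gives -1.5 kcal/mol, 0.2 kcal/mol away, inside the margin. On the same geometries ωB97M-V/def2-TZVP gives this step a reaction energy of +4.7 kcal/mol. Whether the step is uphill or downhill therefore depends on the level.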